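`COC(=O)[N:1]=[N+:5]=[N-:6].COC[CH:2]=[C:7](C)C`

Start with the ring in which the bonds change: at the saddle point the reacting atoms N1, N5, N6, C7 and C2 form a ring of five atoms. Where do those atoms come from? You can read them off the reaction as drawn: `COC(=O)[N:1]=[N+:5]=[N-:6].COC[CH:2]=[C:7](C)C>>COC[C@H:2]1[N:1](C(=O)OC)[N:5]=[N:6][C:7]1(C)C`. The step drawn here, read from left to right, is a 1,3-dipolar cycloaddition of an azide to an alkene.

What can you see in the drawing? N1, N5 and N6 are the azide chain, and N1 carries the methoxycarbonyl group. C2 and C7 are the two alkene carbons; C2 bears the methoxymethyl group and C7 bears two methyl groups. Two bonds form, N1-C2 and N6-C7. C2-C7 drops to a single bond, and N1-N5 drops to a single bond.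

Where does the geometry come from? The saddle point and the minima on both sides were optimised at B3LYP-D3(BJ)/def2-SVP, and every other level here is a single point on those geometries. That leaves you two questions. How high is the barrier at each level, and how far does each number differ from the one at the geometry's own level? Unless something else is named, an energy here is an electronic energy at B3LYP-D3(BJ)/def2-SVP in the gas phase and a barrier is counted from the separated molecules.

What does the geometry's own level give? You get a barrier of 10.9 kcal/mol at B3LYP-D3(BJ)/def2-SVP in the gas phase, in electronic energy, above the separated molecules. Change the basis set, and the calculation has a barrier of 17.3 kcal/mol at B3LYP-D3(BJ)/def2-TZVP//B3LYP-D3(BJ)/def2-SVP in the gas phase, in electronic energy, above the separated molecules. Now take a second functional, which comes with a barrier of 15.4 kcal/mol at M06-2X/6-31G(d)//B3LYP-D3(BJ)/def2-SVP in the gas phase, in electronic energy, above the separated molecules. Its other basis set brings a barrier of 17.5 kcal/mol at M06-2X/6-311+G(d,p)//B3LYP-D3(BJ)/def2-SVP in the gas phase, in electronic energy, above the separated molecules. Last comes a third functional, with a barrier of 19.2 kcal/mol at ωB97M-V/def2-TZVP//B3LYP-D3(BJ)/def2-SVP in the gas phase, in electronic energy, above the separated molecules.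

And the energy of the whole step? The geometry's own level has a reaction energy of -33.1 kcal/mol at B3LYP-D3(BJ)/def2-SVP in the gas phase, in electronic energy, between the separate, relaxed molecules of the two sides. Next stands a reaction energy of -24.7 kcal/mol at B3LYP-D3(BJ)/def2-TZVP//B3LYP-D3(BJ)/def2-SVP in the gas phase, in electronic energy, between the separate, relaxed molecules of the two sides. The second functional brings a reaction energy of -39.9 kcal/mol at M06-2X/6-31G(d)//B3LYP-D3(BJ)/def2-SVP in the gas phase, in electronic energy, between the separate, relaxed molecules of the two sides, and with its other basis set you find a reaction energy of -36.6 kcal/mol at M06-2X/6-311+G(d,p)//B3LYP-D3(BJ)/def2-SVP in the gas phase, in electronic energy, between the separate, relaxed molecules of the two sides. The third functional gives a reaction energy of -35.3 kcal/mol at ωB97M-V/def2-TZVP//B3LYP-D3(BJ)/def2-SVP in the gas phase, in electronic energy, between the separate, relaxed molecules of the two sides.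

Now set each barrier against the geometry's own level, in the same order. Take the changed basis set: from B3LYP-D3(BJ)/def2-SVP to B3LYP-D3(BJ)/def2-TZVP//B3LYP-D3(BJ)/def2-SVP the barrier, counted from the separated molecules, rises by 6.4 kcal/mol; both barriers are in electronic energy in the gas phase. Turning to the second functional, from B3LYP-D3(BJ)/def2-SVP to M06-2X/6-31G(d)//B3LYP-D3(BJ)/def2-SVP the barrier, counted from the separated molecules, rises by 4.5 kcal/mol; both barriers are in electronic energy in the gas phase. With its other basis set, from B3LYP-D3(BJ)/def2-SVP to M06-2X/6-311+G(d,p)//B3LYP-D3(BJ)/def2-SVP the barrier, counted from the separated molecules, rises by 6.6 kcal/mol; both barriers are in electronic energy in the gas phase. And for the third functional, from B3LYP-D3(BJ)/def2-SVP to ωB97M-V/def2-TZVP//B3LYP-D3(BJ)/def2-SVP the barrier, counted from the separated molecules, rises by 8.3 kcal/mol; both barriers are in electronic energy in the gas phase.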